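Read `C/[CH:1]=[S+:2]/[O-:3].O=C(c1ccco1)[CH:7]=[CH2:4]>>C[C@@H:1]1[S:2][O:3][C@H:7](C(=O)c2ccco2)[CH2:4]1` for its bonds: C1-C4 and O3-C7 form, C1-S2 drops to a single bond, and C4-C7 drops to a single bond.

The step drawn here, read from left to right, is a 1,3-dipolar cycloaddition of a sulfine (a thiocarbonyl oxide) to an alkene. This sulfine has two forms, and this step starts from the one with the larger group on carbon across from the oxygen; its barrier and reaction energy count from that form alone.

What does each molecule bring? In the sulfine, C1 carries a methyl group and one hydrogen and is double-bonded to S2. S2 carries the positive formal charge, and O3, bonded to S2, carries the negative one. The partner is a ketone with a vinyl group on one side of its carbonyl and a furan ring on the other, joined through the ring carbon next to the ring oxygen. Its alkene carbons are C7, which bears the carbonyl carbon and one hydrogen, and C4, a methylene end.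

What shape does the calculation find at the saddle point? The reacting atoms form a ring of five atoms, and the shape is endo and s-trans: the oxygen of the carbonyl group lies on the side of its bond to C7 away from the double bond C4-C7.

What is new in the product? A ring runs through S2, O3, C7, C4 and C1, and the formal charges are gone. C1 now bears the methyl group, S2 and C4, while C7 bears the ketone, O3 and C4.

In this class two molecules meet at the saddle point; level, geometries and harmonic frequencies: B3LYP-D3(BJ)/def2-SVP; ideal gases, 298.15 K, 1 atm each; barriers count from the separated molecules. A free energy of activation holds more than the electronic barrier: the changes in zero-point energy and thermal enthalpy, and the entropy change times minus the temperature. For this step the calculation gives 7.5 kcal/mol in electronic energy and 21.9 kcal/mol in free energy: its correction is +14.4 kcal/mol. The entropy term alone comes to +13.6 kcal/mol: at the saddle point two molecules move as one unit, and free motion has turned into vibration. +14.9 kcal/mol is the median correction over 491 of the class's steps, and +14.0 kcal/mol to +15.8 kcal/mol holds four in five of them; the step told here lies inside that range. The rule to carry over: electronic barrier plus 14.9 kcal/mol gives the barrier in free energy, within 0.9 kcal/mol for at least four in five counted steps. Here: 7.5 kcal/mol plus 14.9 kcal/mol makes 22.4 kcal/mol, against 21.9 kcal/mol computed: 0.5 kcal/mol apart, inside the margin. A basis as small as def2-SVP describes oxidised sulfur poorly. With the geometries unchanged, a better level, ωB97M-V/def2-TZVP, gives this step an electronic barrier of 19.2 kcal/mol.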